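The drawn structures are `C1CN(C)CCN1c1nc(nc([CH2:9]C(C)(C)C)n1)N.c1c2c(ccc1)C([N:1]([O:2])C2=O)=O>>C1N(CCN(C1)c1nc(nc(n1)[CH:9]C(C)(C)C)N)C.c1cccc2c1C([N:1](C2=O)[OH:2])=O`. On the left stand the substrate and the phthalimide oxyl. The substrate has a triazine ring that bears an amino group, a methylpiperazine ring bound through nitrogen, and the methylene carbon C9, which is joined to the ring and to a tert-butyl group. In the phthalimide oxyl, O2 sits on the ring nitrogen N1, which stands between the two carbonyl carbons of a five-membered ring fused to a benzene ring. In the products, the former H9 sits on O2 and C9 bears one hydrogen: C9-H9 breaks and H9-O2 forms. In kind, the step is a hydrogen atom transfer to the phthalimide N-oxyl radical.

The forecaster was given the structures, the bonds that change, the method and what was asked, and no number. The forecaster reasoned that a radical at C9 would be stabilised by delocalisation into the triazine ring, and that the C9-H9 bond would be relatively weak. The forecaster thought the new H9-O2 bond would be only moderately strong, because the oxyl radical should itself be stabilised. The forecaster argued that the two imide carbonyl groups should make the oxyl strongly electrophilic, and that the amino and piperazinyl donors should preserve some charge-transfer stabilisation of the transition state. The tert-butyl group was expected to restrict the approach to C9 at some cost in energy. Contacts between the two partners were expected to be partly lost at the transition state, and that loss should add to the barrier. The forecaster inferred its barrier from related transfers at benzylic positions. The forecaster pictured the C9-H9 bond as stretched at the saddle point. The forecaster reasoned that H9-O2 would be the shorter of the two distances there, because bonds to oxygen should be intrinsically shorter.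

The energies and coordinates are those of a neural network potential named OrbMol v2. The potential was trained to match ωB97M-V with def2-TZVPD. Electronic energies were corrected by a small network taught on like steps at the potential's target DFT level. Counting starts at the partners' complex, in gas-phase electronic energy. For the step as drawn, the computation finds a barrier that comes to 23.6 kcal/mol; the blind guess of 13.0 kcal/mol for the barrier proved 10.6 kcal/mol too low. The step comes with a reaction energy of 10.0 kcal/mol, from one end of the path to the other, where the products remain together as one complex. Only one starting conformer and arrangement of the partners was followed.

Next come the geometries. The N1-O2 bond of the oxyl shows N1-O2 measuring 1.25 Å at the reactant end, then an N1-O2 distance of 1.32 Å at the saddle point and an N1-O2 distance of 1.36 Å at the path's product end. The bond that breaks shows C9-H9 of length 1.10 Å at the path's start. The saddle point has C9-H9 at 1.33 Å at the saddle; the forecast of 1.31 Å for C9-H9 turned out 0.02 Å too short. The bond that forms appears in the products with H9-O2 of length 0.97 Å at the product end. The same saddle point has H9-O2 of length 1.21 Å at the transition state; the forecast of 1.19 Å for H9-O2 ended up 0.02 Å too short. Zero-point energy is not part of the electronic energies, and a hydrogen moves in this step.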